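Start with what sits on the atoms that will react. In `CC/[CH:5]=[N+:9](/C)[CH2-:6]` the carbon C5 carries an ethyl group and one hydrogen and is double-bonded to N9. N9 carries a methyl group and the formal positive charge. C6 is a methylene end on the same nitrogen, and it carries the formal negative charge. In `CC[C:8]#[CH:1]` the triple bond runs between C8, which carries the other ethyl group, and C1, which carries one hydrogen. So each partner has two different carbon ends, and the drawing tells us how they pair up. The reaction as drawn is `CC/[CH:5]=[N+:9](/C)[CH2-:6].CC[C:8]#[CH:1]>>CC[C@@H:5]1[N:9](C)[CH2:6][C:8](CC)=[CH:1]1`.

As drawn, from left to right, this step is a 1,3-dipolar cycloaddition of an azomethine ylide to an alkyne.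

Two bonds form, and the new bonds are C5-C1 and C6-C8. C5-N9 is double on the left and single on the right. C1-C8 is triple on the left and double on the right. The product, `CC[C:8]1=[CH:1][C@H:5](CC)[N:9](C)[CH2:6]1`, has a five-membered ring that holds the nitrogen and one carbon-carbon double bond. C1 keeps its hydrogen, C6 keeps both of its hydrogens, and N9 keeps its methyl group. The two ethyl groups end up on C5 and C8, with C1 between them in the ring, and C5 is now a stereocentre.

Now to the path: here the level is B3LYP-D3(BJ)/def2-SVP in the gas phase, energies are told in electronic energy and a barrier is measured from the complex of the two partners, save where something else is named. By bond order is meant the Wiberg bond order in the IAO basis. The atoms to watch are C5 facing C1 and C6 facing C8. Once 3% of the stretch of the path in which the bonds change lies behind, the electronic energy at B3LYP-D3(BJ)/def2-SVP in the gas phase has come to 2.4 kcal/mol above the complex of the two partners; C5-C1 measures 2.75 Å (bond order 0.07), C6-C8 measures 2.82 Å (0.07).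

Where on the path does the transition state lie? 26% of the stretch of the path in which the bonds change lies before the transition state.

How high does it stand? The calculation gives a barrier of 4.3 kcal/mol at B3LYP-D3(BJ)/def2-SVP in the gas phase, in electronic energy, above the complex of the two partners. Right beside it stands a barrier of 5.8 kcal/mol at ωB97M-V/def2-TZVP//B3LYP-D3(BJ)/def2-SVP in the gas phase, in electronic energy, above the complex of the two partners.

How far have the two new bonds come at that point? At the transition state the two forming bonds stand, on average, at 19% of their change in bond order; under 40% counts as early and over 60% as late, so it is early; the per cent of the stretch measures something else, the place on the way.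

The path has a single stage. Back, then, to the same two pairs of atoms, C5 with C1 and C6 with C8. Once 75% of the stretch of the path in which the bonds change lies behind, the electronic energy at B3LYP-D3(BJ)/def2-SVP in the gas phase has come to 31.6 kcal/mol below the complex of the two partners; C5-C1 measures 1.93 Å (bond order 0.80), C6-C8 measures 1.85 Å (0.82). The point at 75% of that stretch is not the path's end: its energy stands 47.5 kcal/mol above the minimum at the product end of the path. For the step as a whole, the calculation finds a -79.1 kcal/mol reaction energy at B3LYP-D3(BJ)/def2-SVP in the gas phase, in electronic energy, between the minima at the two ends of the path.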